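What could the forecaster see, and what was hidden from it? It saw the drawn structures, the bonds that change, the level and the medium. It saw no number of the calculation. The reactant is `C=[CH:2][CH:9](O)[CH:3](N)[NH:8]C`, and the products are `N/[CH:3]=[CH:9]/O` and `C=[CH:2][NH:8]C`. C9 carries the hydroxyl group and the vinyl group that begins at C2. C3 carries the amino group and the methylamino nitrogen N8. In this step N8-C2 forms, C9-C2 breaks and C3-N8 breaks. The reacting atoms C2, C9, C3 and N8 form a ring of four atoms at the transition state.

The forecaster reasoned that a four-membered array would give poor overlap between the nitrogen lone pair and C2, and that this should make the barrier high. It thought that the amino group on C3 would support the departure of N8. It thought that the hydroxyl group on C9 would support the developing double bond. Even so, the forecaster expected the step to stay costly. For the geometry, the forecaster pictured the bond from C9 to C2 as partly broken at the saddle point, and it pictured the bond from N8 to C2 as partly formed. Both contacts should then be stretched beyond ordinary bonds. The forecaster concluded that the transition state would be central.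

What has to be known at the outset is whether the saddle point is a proper one and what moves in it. The optimised structure has a single imaginary frequency of 441i cm-1, and C3-N8 makes up 83% of the stretching of the three forming and breaking bonds in the imaginary mode.

How long is the new bond there? The saddle point shows N8-C2 at 1.55 Å at the transition state, against N8-C2 at 1.38 Å at the product end of the path. The blind forecast of 2.15 Å for N8-C2 at the transition state came out 0.60 Å too long.

And the carbon-carbon bond that has to go? It starts with C9-C2 at 1.50 Å at the reactant end of the path and reaches C9-C2 at 1.64 Å at the transition state. For this distance, the forecast of 2.10 Å for C9-C2 came out 0.46 Å too long. The third bond of the set is found with C3-N8 at 1.46 Å at the reactant end of the path and C3-N8 at 1.96 Å at the transition state.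

Lengths alone leave open how far each bond has come. A convention is needed here: by bond order is meant the Wiberg bond order in the IAO basis, by charge the IAO charge, at B3LYP-D3(BJ)/def2-SVP. On that scale N8-C2 stands at 72% of its change in bond order at the transition state, and C9-C2 stands at 21% of its change in bond order. C3-N8 stands at 53% of its change in bond order. Over the set, the three forming and breaking bonds have made 49% of their change in bond order on average. On the place of the saddle point along the path, the blind forecast that the transition state would be central holds: the transition state is central.

What remains is the height. To fix the terms, energies are given in electronic energy at M06-2X/def2-TZVP//B3LYP-D3(BJ)/def2-SVP in the gas phase, unless something else is named, and a barrier is counted from the minimum at the reactant end of the path. The products lie at a reaction energy of 12.1 kcal/mol in electronic energy between the minima at the two ends of the path at M06-2X/def2-TZVP//B3LYP-D3(BJ)/def2-SVP in the gas phase. How does the climb depend on the method? One answer is a barrier in electronic energy above the minimum at the reactant end of the path at B3LYP-D3(BJ)/def2-SVP in the gas phase that comes to 74.4 kcal/mol. Another is a barrier in electronic energy above the minimum at the reactant end of the path at ωB97M-V/def2-TZVP//B3LYP-D3(BJ)/def2-SVP in the gas phase that comes to 77.2 kcal/mol. The calculation ends with a barrier in electronic energy above the minimum at the reactant end of the path at M06-2X/def2-TZVP//B3LYP-D3(BJ)/def2-SVP in the gas phase that comes to 78.5 kcal/mol. As to that height, the blind forecast of 48.0 kcal/mol for the barrier in electronic energy above the minimum at the reactant end of the path at M06-2X/def2-TZVP//B3LYP-D3(BJ)/def2-SVP in the gas phase came out 30.5 kcal/mol too low.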